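Each of the four paths in this case starts from the same two molecules, the diazo compound `C[CH:2]=[N+:1]=[N-:4]` and the methoxy alkene `CO[C:7](C)=[CH2:5]`, and each one ends in a five-membered ring holding C2, N1, N4, C5 and C7. In the diazo compound, C2 carries a methyl group and a hydrogen, N1 stands in the middle of the chain, and N4 stands at its end. In the alkene, C7 carries the methoxy group and a methyl group, while C5 is the methylene end.

Path 1 is drawn as `C[CH:2]=[N+:1]=[N-:4].CO[C:7](C)=[CH2:5]>>CO[C@:7]1(C)[N:4]=[N:1][C@H:2](C)[CH2:5]1`. Two bonds form in it, C2-C5 and N4-C7, while C2-N1 drops to a single bond and C5-C7 drops to a single bond. Path 2 makes the same two bonds. The two paths differ in name and in product: path 1 leads to `CO[C@@:7]1(C)[CH2:5][C@@H:2](C)[N:1]=[N:4]1`, and path 2 leads to `CO[C@:7]1(C)[CH2:5][C@@H:2](C)[N:1]=[N:4]1`, a pair that differs in the configuration at C7 as drawn.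

In path 4 and path 3 the two molecules meet the other way round, and C2-C7 and N4-C5 form. Here the nitrogen end of the chain is bonded to the methylene carbon, and C2 is bonded to the carbon with the methoxy group. Path 4 leads to `CO[C@@:7]1(C)[CH2:5][N:4]=[N:1][C@H:2]1C` and path 3 to `CO[C@:7]1(C)[CH2:5][N:4]=[N:1][C@H:2]1C`, again a pair that differs at C7 as drawn.

The fork therefore opens two questions. Does the pairing of C2 with C5 or the pairing of C2 with C7 carry the lower barrier? And within each pair of paths, how much does the configuration at C7 change the height?

The structures along the way come next, and for them the charges are IAO charges and the bond orders are of Wiberg's kind, in the IAO basis, at B3LYP-D3(BJ)/def2-SVP. At each transition state the reacting atoms form a ring of five atoms. As for position along the reaction coordinate, the transition state is early in all four paths. The optimised structures show lengths of 2.22 Å for C2-C5 and 2.40 Å for N4-C7 at the transition state of path 1, and lengths of 2.22 Å for C2-C5 and 2.41 Å for N4-C7 at the transition state of path 2. The two remaining structures have lengths of 2.22 Å for C2-C7 and 2.24 Å for N4-C5 at the transition state of path 4, and lengths of 2.24 Å for C2-C7 and 2.23 Å for N4-C5 at the transition state of path 3.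

How high do these structures stand? What follows is electronic energy at ωB97M-V/def2-TZVP on geometries from B3LYP-D3(BJ)/def2-SVP in the gas phase, with each barrier counted from the separated molecules, wherever nothing else is named. The four barriers stand in rising order of the barrier in electronic energy above the separated molecules at ωB97M-V/def2-TZVP//B3LYP-D3(BJ)/def2-SVP in the gas phase: path 1, 20.8 kcal/mol, and path 2, 20.9 kcal/mol, and path 4, 21.3 kcal/mol, about the same; path 3, 22.5 kcal/mol. For the two paths that make C2-C5, path 1 and path 2 lie too close to name a winner. In the calculation, the barrier in electronic energy above the separated molecules at ωB97M-V/def2-TZVP//B3LYP-D3(BJ)/def2-SVP in the gas phase of path 1 and that of path 2 lie 0.1 kcal/mol apart, which counts as about the same. Across the fork in pairing, the barrier in electronic energy above the separated molecules at ωB97M-V/def2-TZVP//B3LYP-D3(BJ)/def2-SVP in the gas phase of path 4 and that of path 1 lie 0.5 kcal/mol apart, which counts as about the same. Path 3 enters the comparison as well: the barrier in electronic energy above the separated molecules at ωB97M-V/def2-TZVP//B3LYP-D3(BJ)/def2-SVP in the gas phase of path 3 lies 1.7 kcal/mol above that of path 1. The four paths span a range of 1.7 kcal/mol between the lowest and the highest value of the barrier in electronic energy above the separated molecules at ωB97M-V/def2-TZVP//B3LYP-D3(BJ)/def2-SVP in the gas phase in the series.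

What sets the transition states apart in their charges? For the methyl-bearing end of the chain, the calculation has the paths in rising order of the charge on C2 at the transition state: path 3, -0.14 e, and path 4, -0.13 e, about the same; path 1, -0.10 e, and path 2, -0.10 e, about the same. At the nitrogen end of the same chain, the paths stand in rising order of the charge on N4 at the transition state: path 1, -0.17 e, and path 2, -0.17 e, about the same; path 3, -0.10 e, and path 4, -0.10 e, about the same.

The two carbons of the alkene carry charges as well. The structures show C5 with a charge of -0.34 e at the transition state of path 1 and C7 with a charge of 0.18 e. Beside these stand C5 with a charge of -0.34 e at the transition state of path 2 and C7 with a charge of 0.19 e. The other pairing of atoms has C7 with a charge of 0.19 e at the transition state of path 4 and C5 with a charge of -0.38 e. Its second member has C7 with a charge of 0.19 e at the transition state of path 3 and C5 with a charge of -0.38 e.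

What of the ring products themselves? The four paths stand in rising order of the reaction energy in electronic energy between the separate, relaxed molecules of the two sides at ωB97M-V/def2-TZVP//B3LYP-D3(BJ)/def2-SVP in the gas phase: path 1, -38.8 kcal/mol, and path 2, -38.3 kcal/mol, about the same; path 3, -34.0 kcal/mol, and path 4, -33.8 kcal/mol, about the same.

The geometries carry barriers of their own. The calculation has a barrier of 16.5 kcal/mol in electronic energy above the separated molecules at B3LYP-D3(BJ)/def2-SVP in the gas phase on path 1 and a barrier of 16.7 kcal/mol in electronic energy above the separated molecules at B3LYP-D3(BJ)/def2-SVP in the gas phase on path 2. Beside these stand a barrier of 17.3 kcal/mol in electronic energy above the separated molecules at B3LYP-D3(BJ)/def2-SVP in the gas phase on path 4 and a barrier of 18.7 kcal/mol in electronic energy above the separated molecules at B3LYP-D3(BJ)/def2-SVP in the gas phase on path 3.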